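I read the drawing: `C[C:6](=[S:5])[O:8][c:1]1ccccc1-c1cccnc1>>C[C:6]([S:5][c:1]1ccccc1-c1cccnc1)=[O:8]`. C1 is a carbon of a benzene ring, and it carries O8. The ring carbon next to C1 carries a pyridine ring. O8 links C1 to C6. C6 carries a methyl group and a double bond to S5. On the right of the arrow, S5 is bonded to C1, and O8 is the doubly bonded atom on C6. As drawn, from left to right, this step is a 1,3 shift of an aryl group from oxygen to sulfur in O-aryl thiono compounds.

I do the bookkeeping now. C1-S5 forms. C1-O8 breaks. O8-C6 rises to a double bond. C6-S5 drops to a single bond. O8 and S5 are both bonded to C6, so the aryl group moves between two atoms on the same carbon. The methyl group and the pyridine ring stay as drawn.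

What stays open? How long are the two bonds at C1 at the saddle point? Which of them has come further? Where does charge go? How high is the climb, and where does the step end?

I take the lengths. The bond I must break has a C1-O8 distance of 1.39 Å at the reactant end of the path. The bond I must make ends with a C1-S5 distance of 1.79 Å at the product end of the path. The optimised structure shows 2.30 Å for C1-S5 and 1.88 Å for C1-O8 at the transition state.

Now the bond orders. By bond order is meant the Wiberg bond order in the IAO basis, by charge the IAO charge, at B3LYP-D3(BJ)/def2-SVP. At C1 I find C1-S5 with a bond order of 0.54 at the transition state and C1-O8 with a bond order of 0.43. C1-S5 has made 53% of its change in bond order, and C1-O8 has made 55% of its change in bond order. Which bond has come further? C1-O8 and C1-S5 are about equally far along at the transition state. The calculation also assigns a synchronicity of 0.98 at the transition state.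

What about the two bonds at C6? There I find O8-C6 with a bond order of 1.47 at the transition state and C6-S5 with a bond order of 1.39.

Where on the path am I? The saddle point is central, and the path runs in one stage.

Which way does charge move between oxygen and sulfur? I line up the two atoms. I begin with O8 with a charge of -0.28 e at the reactant end of the path and S5 with a charge of -0.14 e. Beside them I set O8 with a charge of -0.36 e at the transition state and S5 with a charge of -0.03 e.

Now the cost. Unless something else is named, an energy here is a free energy (low modes after Grimme, 1 atm) at B3LYP-D3(BJ)/def2-TZVP on geometries from B3LYP-D3(BJ)/def2-SVP in the gas phase and a barrier is counted from the minimum at the reactant end of the path. How high is the climb? The calculation gives a barrier of 38.4 kcal/mol in free energy (low modes after Grimme, 1 atm) above the minimum at the reactant end of the path at B3LYP-D3(BJ)/def2-TZVP//B3LYP-D3(BJ)/def2-SVP in the gas phase. And where does the step end? Computed, it closes with a reaction energy of -12.9 kcal/mol in free energy (low modes after Grimme, 1 atm) between the minima at the two ends of the path at B3LYP-D3(BJ)/def2-TZVP//B3LYP-D3(BJ)/def2-SVP in the gas phase.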